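The same starting structure, `C[C@@H]1C=C(Br)CC1=O`, can go two ways, and the two paths differ in one feature of the diene that remains once the carbonyl carbon has left. The Z-alkene path ends in `C=C(Br)/C=C\C`, the E-alkene path in `C=C(Br)/C=C/C`, each beside `[C-]#[O+]`. The structure at the start is a five-membered ring with a carbonyl group, a methyl group on the stereocentre next to it and a bromine atom on the ring double bond. With labels, the Z-alkene path is `C[C@@H:2]1[CH:7]=[C:8](Br)[CH2:9][C:6]1=[O:5]>>C/[CH:2]=[CH:7]\[C:8](Br)=[CH2:9].[C-:6]#[O+:5]`, and the E-alkene path is `C[C@@H:2]1[CH:7]=[C:8](Br)[CH2:9][C:6]1=[O:5]>>C/[CH:2]=[CH:7]/[C:8](Br)=[CH2:9].[C-:6]#[O+:5]`.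

The bonds that change are the same on both paths. C6 sits between C2 and C9, and it leaves with O5 as a separate molecule, so C2-C6 and C9-C6 break. Among the four carbons left behind, C2-C7 rises to a double bond, C8-C9 rises to a double bond and C7-C8 drops to a single bond; in the molecule that leaves, C6-O5 rises to a triple bond. The two breaking bonds differ in kind: C2 carries the methyl group, while C9 is a methylene next to C8, the carbon with the bromine. What separates the names of the paths is the arrangement about C2-C7, Z on one and E on the other.

Three questions are open. How far has each of the two bonds come at each transition state? How high is each barrier from the common zero? And in which distances, if any, do the two transition states part? By bond order is meant the Wiberg bond order in the IAO basis, by charge the IAO charge, at B3LYP-D3(BJ)/def2-SVP.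

Take the Z-alkene path to its saddle point. C9-C6 at the Z-alkene transition state, 2.19 Å, is longer than C2-C6, 2.11 Å. How far have the two bonds come there? C9-C6 and C2-C6 are about equally far along at the Z-alkene transition state.

Now the E-alkene path, taken to its saddle point in the same way. C9-C6 at the E-alkene transition state, 2.10 Å, is shorter than C2-C6, 2.14 Å. In the calculation, at the E-alkene transition state, C2-C6 and C9-C6 are about equally far along. The transition state is central in both paths.

The heights come next, and they need a convention. Energies are given in electronic energy at ωB97M-V/def2-TZVP//B3LYP-D3(BJ)/def2-SVP in the gas phase, unless something else is named, and a barrier is counted from the reactant at its lowest located minimum. With both saddle points located, from the Z-alkene path to the E-alkene path the barrier in electronic energy above the reactant at its lowest located minimum at ωB97M-V/def2-TZVP//B3LYP-D3(BJ)/def2-SVP in the gas phase goes down by 5.0 kcal/mol, from 59.2 kcal/mol to 54.2 kcal/mol. The E-alkene path is favoured over the Z-alkene path, of the paths computed. For comparison, the barrier in electronic energy above the reactant at its lowest located minimum at B3LYP-D3(BJ)/def2-SVP in the gas phase on the E-alkene path, 51.5 kcal/mol, is lower than that on the Z-alkene path, 56.1 kcal/mol.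

What lies at the far side of each saddle point? The Z-alkene path has a reaction energy of 25.5 kcal/mol in electronic energy between the separate, relaxed molecules of the two sides at ωB97M-V/def2-TZVP//B3LYP-D3(BJ)/def2-SVP in the gas phase on the Z-alkene path. The E-alkene path has a reaction energy of 22.6 kcal/mol in electronic energy between the separate, relaxed molecules of the two sides at ωB97M-V/def2-TZVP//B3LYP-D3(BJ)/def2-SVP in the gas phase on the E-alkene path.

Where do the two transition states part? The two paths are about the same in the C2-C6 distance, the charge on C2, the charge on C9 and the charge on C6, all at the transition state. The other breaking bond is C9-C6, and C9-C6 at the Z-alkene transition state, 2.19 Å, is longer than that bond at the E-alkene transition state, 2.10 Å. Does the C9-C6 distance at the transition state go along with the barrier in this pair? In this pair the lower barrier in electronic energy above the reactant at its lowest located minimum at ωB97M-V/def2-TZVP//B3LYP-D3(BJ)/def2-SVP in the gas phase goes with the shorter C9-C6 distance at the transition state.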